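The bond that has to be broken in `CO[C@H:2]1[CH:3]=[C:9](Cc2ccccc2)[C:7]1=O>>CO/[CH:2]=[CH:3]/[C:9](Cc1ccccc1)=[C:7]=O` is C7-C2. C3-C2 rises to a double bond, C7-C9 rises to a double bond, and C9-C3 drops to a single bond. The step drawn here, read from left to right, is an electrocyclic ring opening of a cyclobutenone to a vinylketene.

What is the starting molecule? The cyclobutenone `CO[C@H:2]1[CH:3]=[C:9](Cc2ccccc2)[C:7]1=O` has a ring of four atoms: C2, C3, C9 and C7. C7 is the carbonyl carbon, bonded within the ring to C2 and C9. C3 and C9 are joined by the ring's carbon-carbon double bond. C2 is the saturated ring carbon, and it is a stereocentre as drawn.

What does each reacting atom carry? C2 bears a methoxy group and a hydrogen. C3 bears a hydrogen. C9 bears a benzyl group, attached through its methylene carbon. C7 bears the carbonyl oxygen. The methoxy group stands on one end of C7-C2, and the carbonyl oxygen on the other. The benzyl group stands on C9, which is bonded to C7 as well.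

Which bonds change, and how? C7-C2 breaks, and it is the one bond that breaks. No new bond joins two atoms that were apart in the reactant. C3-C2 rises to a double bond. C9-C3 drops to a single bond. C7-C9 rises to a double bond.

What stays as it was? Every atom of the reactant reappears in the product, and one molecule gives one molecule. The hydrogens on C2 and C3 stay on their carbons. The methoxy oxygen stays on C2, and the carbonyl oxygen stays on C7. The phenyl ring and its methylene carbon stay attached to C9.

What stands at the other end? The vinylketene `CO/[CH:2]=[CH:3]/[C:9](=[C:7]=O)Cc1ccccc1` is an open chain. C2 is now an alkene carbon, carrying the methoxy group and its hydrogen, and the double bond to C3 is drawn trans, with the methoxy group and C9 on opposite sides. C3 is singly bonded to C9. C9 carries the benzyl group and is doubly bonded to C7, and C7 is doubly bonded to its oxygen.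

Energies are electronic, at B3LYP-D3(BJ)/def2-SVP in the gas phase, counted from the minimum at the reactant end of the path; how far a bond has come means the share made of its change in Wiberg bond order between the path's two ends. 22.8 kcal/mol up to the saddle point, -4.0 kcal/mol from end to end of the path. The saddle point has C7-C2 at 2.09 Å (bond order 0.41). The 632 steps of its class, computed alike, have a median of 59% for how far the breaking bond has come at the saddle point, and eight of ten lie between 56% and 63%; here it is 56%: this step lies at the lower edge of that span, within a point of its end. Of these steps the half with a reaction energy of -1.5 kcal/mol or under has its saddle points at a median of 58%, the other half at 60%: in this class the bonds have come less far at the saddle points of the steps with the lower reaction energies; this step is of the half with the lower reaction energies. Beside two other classes computed alike, from the most downhill on, each with its median reaction energy and the median of how far the bonds have come at its saddle points: a 1,3-dipolar cycloaddition of a diazo compound to an alkyne, 233 steps: -44.0 kcal/mol, 27%; a 1,3-dipolar cycloaddition of a nitrone to an alkene, 415 steps: -20.9 kcal/mol, 39%; this step's class, 632 steps: -1.5 kcal/mol, 59%. A next step of this step's class has 4 points to allow for around the class's median: eight of ten or more of its steps keep within that; less far the lower that next step's reaction energy.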